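`Cc1cc(-c2ccco2)c[n:3]c1.C[C:7](=[O:8])[O:4][OH:1]`

I read the drawing. The base is a six-membered ring with one nitrogen. That nitrogen is N3. Both ring carbons next to N3 carry hydrogen. The next carbons out carry a methyl group on one side and a furan ring on the other. The second molecule is a short chain. C7 carries a methyl group, a double bond to O8 and a single bond to O4. O4 is bonded to O1. O1 carries H1. I write the whole step down: `Cc1cc(-c2ccco2)c[n:3]c1.C[C:7](=[O:8])[O:4][OH:1]>>Cc1cc(-c2ccco2)c[n+:3]([O-:1])c1.C[C:7]([OH:8])=[O:4]`. As drawn, from left to right, this step is an oxidation of a pyridine at nitrogen to its N-oxide by a peracid.

Now I count the changes. N3-O1 forms. O1-O4 breaks. O1-H1 breaks. H1-O8 forms. So two bonds form and two break. O4-C7 rises to a double bond. C7-O8 drops to a single bond. In the drawn product, N3 carries a formal plus charge and O1 a formal minus charge. The former H1 sits on O8 there. O1 is the atom to watch: it stands in both bonds that break and in N3-O1. C7 stays bonded to O4 and O8 on both sides of the arrow. The methyl group and the furan ring keep their places as drawn.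

I fix my terms for the path: the level is B3LYP-D3(BJ)/def2-SVP in the gas phase, the energies are given in electronic energy and a barrier is counted from the complex of the two partners, unless something else is named. The charges are IAO charges and the bond orders are of Wiberg's kind, in the IAO basis.

I watch N3 and O1, and H1 and O8, in the calculation. 2% into the stretch of the path in which the bonds change, the electronic energy at B3LYP-D3(BJ)/def2-SVP in the gas phase stands at 18.3 kcal/mol above the complex of the two partners; N3-O1 is 2.15 Å long (bond order 0.12), H1-O8 is 1.76 Å long (0.09), O1-H1 is 0.99 Å long (0.75), O1-O4 is 1.53 Å long (0.84).

O1 must pass from O4 to N3. Where does the transition state lie on that way? The transition state is reached at 43% of the stretch of the path in which the bonds change. How far have the bond changes come at that point? Judged by how far the bond changes have come at the transition state, 29% on average (under 40% early, over 60% late), the transition state is early; the per cent of the stretch says where it lies on the way, which is another measure.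

How high is the barrier for carrying O1 from O4 to N3? The calculation gives a 26.2 kcal/mol barrier at B3LYP-D3(BJ)/def2-SVP in the gas phase, in electronic energy, above the complex of the two partners. Beside it stands a 31.4 kcal/mol barrier at ωB97M-V/def2-TZVP//B3LYP-D3(BJ)/def2-SVP in the gas phase, in electronic energy, above the complex of the two partners.

Which has come further at the transition state, O1-O4 or O1-H1? O1-O4 is further along than O1-H1 at the transition state. And H1-O8 against O1-O4? At the transition state, H1-O8 is less advanced than O1-O4.

Do the bonds change together or one after the other? Along the path O1-O4 changes before O1-H1, and along the path O1-H1 lags behind N3-O1. Where does each bond reach its midpoint? O1-O4 is half changed at 40% of the stretch of the path in which the bonds change, and N3-O1 is half changed at 56% of that stretch. H1-O8 is half changed at 83% of that stretch, and O1-H1 is half changed at 89% of that stretch.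

Now I check O1-O4 and O1-H1 on the computed path. 73% into the stretch of the path in which the bonds change, the electronic energy at B3LYP-D3(BJ)/def2-SVP in the gas phase stands at 18.6 kcal/mol above the complex of the two partners; N3-O1 is 1.56 Å long (bond order 0.85), H1-O8 is 1.49 Å long (0.27), O1-H1 is 1.08 Å long (0.59), O1-O4 is 2.14 Å long (0.14). At 73% of that stretch the path is not yet at its end: the energy there lies 50.7 kcal/mol above the minimum at the product end of the path. The calculation finds a -32.1 kcal/mol reaction energy at B3LYP-D3(BJ)/def2-SVP in the gas phase, in electronic energy, between the minima at the two ends of the path.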